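How high is the barrier of this step, and how much does the number differ from one level of theory to another?

Let us begin with the drawing, `CC[C:7](C)=[N+:2]=[N-:8].C[C:4]#[C:5]c1ccco1>>CC[C@@:7]1(C)[N:2]=[N:8][C:5](c2ccco2)=[C:4]1C`, and look at what sits on the reacting atoms. C7 carries a methyl group and an ethyl group and is bonded to N2, and N8 is the end of the nitrogen chain. In the other molecule, C4 carries a methyl group, while C5 carries a furan ring, attached through the ring carbon next to the oxygen. Two bonds form, C7-C4 and N8-C5, and they close a ring of five atoms in the product. C7-N2 drops to a single bond. C4-C5 is drawn triple on the left and double on the right.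

As drawn, from left to right, this step is a 1,3-dipolar cycloaddition of a diazo compound to an alkyne.

The saddle point and the minima on both sides were optimised at B3LYP-D3(BJ)/def2-SVP, and each other level is a single point on those structures. So we have two questions to ask. How high is the barrier at the level of the optimisation? And what does each single point give for this same saddle point?

What follows is electronic energy at B3LYP-D3(BJ)/def2-SVP in the gas phase, with each barrier counted from the separated molecules, wherever nothing else is named. Our starting entry is a barrier that comes to 10.5 kcal/mol above the separated molecules, in electronic energy at B3LYP-D3(BJ)/def2-SVP in the gas phase. The first single point returns a barrier that comes to 9.3 kcal/mol above the separated molecules, in electronic energy at B3LYP-D3(BJ)/6-31G(d)//B3LYP-D3(BJ)/def2-SVP in the gas phase. Now we change the method, and the second single point brings a barrier that comes to 12.1 kcal/mol above the separated molecules, in electronic energy at M06-2X/6-31G(d)//B3LYP-D3(BJ)/def2-SVP in the gas phase. Its companion with another basis set delivers a barrier that comes to 15.3 kcal/mol above the separated molecules, in electronic energy at M06-2X/def2-TZVP//B3LYP-D3(BJ)/def2-SVP in the gas phase. The last pair opens with a barrier that comes to 13.6 kcal/mol above the separated molecules, in electronic energy at ωB97X-D/6-311+G(d,p)//B3LYP-D3(BJ)/def2-SVP in the gas phase. It closes with a barrier that comes to 15.7 kcal/mol above the separated molecules, in electronic energy at ωB97X-D/def2-TZVP//B3LYP-D3(BJ)/def2-SVP in the gas phase.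

Now the reaction energies, taken in the same sequence. The optimisation level has a reaction energy that comes to -58.5 kcal/mol between the separate, relaxed molecules of the two sides, in electronic energy at B3LYP-D3(BJ)/def2-SVP in the gas phase. The first single point returns a reaction energy that comes to -61.3 kcal/mol between the separate, relaxed molecules of the two sides, in electronic energy at B3LYP-D3(BJ)/6-31G(d)//B3LYP-D3(BJ)/def2-SVP in the gas phase. The second brings a reaction energy that comes to -64.1 kcal/mol between the separate, relaxed molecules of the two sides, in electronic energy at M06-2X/6-31G(d)//B3LYP-D3(BJ)/def2-SVP in the gas phase. The third delivers a reaction energy that comes to -56.5 kcal/mol between the separate, relaxed molecules of the two sides, in electronic energy at M06-2X/def2-TZVP//B3LYP-D3(BJ)/def2-SVP in the gas phase. The fourth comes out as a reaction energy that comes to -62.5 kcal/mol between the separate, relaxed molecules of the two sides, in electronic energy at ωB97X-D/6-311+G(d,p)//B3LYP-D3(BJ)/def2-SVP in the gas phase. The fifth gives a reaction energy that comes to -59.6 kcal/mol between the separate, relaxed molecules of the two sides, in electronic energy at ωB97X-D/def2-TZVP//B3LYP-D3(BJ)/def2-SVP in the gas phase.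

With all the barriers in hand, we can ask how far each one stands from the barrier at the optimisation level, keeping to the same sequence. From B3LYP-D3(BJ)/def2-SVP to B3LYP-D3(BJ)/6-31G(d)//B3LYP-D3(BJ)/def2-SVP the barrier, counted from the separated molecules, falls by 1.2 kcal/mol; both barriers are in electronic energy in the gas phase. Next, from B3LYP-D3(BJ)/def2-SVP to M06-2X/6-31G(d)//B3LYP-D3(BJ)/def2-SVP the barrier, counted from the separated molecules, rises by 1.6 kcal/mol; both barriers are in electronic energy in the gas phase. Its companion is this: from B3LYP-D3(BJ)/def2-SVP to M06-2X/def2-TZVP//B3LYP-D3(BJ)/def2-SVP the barrier, counted from the separated molecules, rises by 4.8 kcal/mol; both barriers are in electronic energy in the gas phase. For the last pair, from B3LYP-D3(BJ)/def2-SVP to ωB97X-D/6-311+G(d,p)//B3LYP-D3(BJ)/def2-SVP the barrier, counted from the separated molecules, rises by 3.1 kcal/mol; both barriers are in electronic energy in the gas phase. Finally, from B3LYP-D3(BJ)/def2-SVP to ωB97X-D/def2-TZVP//B3LYP-D3(BJ)/def2-SVP the barrier, counted from the separated molecules, rises by 5.2 kcal/mol; both barriers are in electronic energy in the gas phase.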